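The bonds to be made and broken stand in the reaction as drawn, `N#Cc1ccc([C:5]2([C:4](=O)[N:6]=[N+:3]=[N-:8])CC2)cc1>>N#Cc1ccc([C:5]2([N:6]=[C:4]=O)CC2)cc1.[N:3]#[N:8]`: C5-N6 forms, and C5-C4 and N6-N3 break.

The step drawn here, read from left to right, is a Curtius rearrangement.

Read the left side atom by atom. C5 belongs to a three-membered ring and carries the benzene ring with its cyano group. C5 is also joined to the carbonyl carbon C4. C4 holds the oxygen and N6, N6 is joined to N3, and N3 is joined to N8. On the right, C5 is joined to N6 and C4 stands between N6 and the oxygen. C4-N6 rises to a double bond. N3 and N8 have left as `N#N`.

At which level were these structures located? The saddle point and the minima on both sides were optimised at B3LYP-D3(BJ)/def2-SVP in the gas phase, and each remaining level is a single point on those geometries. Two questions are open. How high is the barrier at the geometry's own level, and how far does the number differ from level to level?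

Energies are given in electronic energy at B3LYP-D3(BJ)/def2-SVP in the gas phase, unless something else is named, and a barrier is counted from the reactant at its lowest located minimum. For the climb to this saddle point, the calculation finds a 38.3 kcal/mol barrier in electronic energy above the reactant at its lowest located minimum at B3LYP-D3(BJ)/def2-SVP in the gas phase.

What do the three single points give for the same saddle point? The first of them brings a 33.2 kcal/mol barrier in electronic energy above the reactant at its lowest located minimum at B3LYP/6-31G(d)//B3LYP-D3(BJ)/def2-SVP in the gas phase. The second comes to a 34.3 kcal/mol barrier in electronic energy above the reactant at its lowest located minimum at M06-2X/def2-TZVP//B3LYP-D3(BJ)/def2-SVP in the gas phase. The third yields a 35.5 kcal/mol barrier in electronic energy above the reactant at its lowest located minimum at ωB97X-D/def2-TZVP//B3LYP-D3(BJ)/def2-SVP in the gas phase.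

What about the two ends of the path, the reactant on one side and the two products on the other? The geometry's own level has a -40.4 kcal/mol reaction energy in electronic energy between the separate, relaxed molecules of the two sides at B3LYP-D3(BJ)/def2-SVP in the gas phase. The first single point places there a -44.5 kcal/mol reaction energy in electronic energy between the separate, relaxed molecules of the two sides at B3LYP/6-31G(d)//B3LYP-D3(BJ)/def2-SVP in the gas phase. From the second comes a -48.9 kcal/mol reaction energy in electronic energy between the separate, relaxed molecules of the two sides at M06-2X/def2-TZVP//B3LYP-D3(BJ)/def2-SVP in the gas phase. The third closes the series with a -47.4 kcal/mol reaction energy in electronic energy between the separate, relaxed molecules of the two sides at ωB97X-D/def2-TZVP//B3LYP-D3(BJ)/def2-SVP in the gas phase.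

How large is each shift of the barrier against the geometry's own level? The levels come in the same order as before. For the first single point, going from B3LYP-D3(BJ)/def2-SVP to B3LYP/6-31G(d)//B3LYP-D3(BJ)/def2-SVP, in electronic energy in the gas phase, lowers the barrier, counted from the reactant at its lowest located minimum, by 5.0 kcal/mol. For the second, going from B3LYP-D3(BJ)/def2-SVP to M06-2X/def2-TZVP//B3LYP-D3(BJ)/def2-SVP, in electronic energy in the gas phase, lowers the barrier, counted from the reactant at its lowest located minimum, by 4.0 kcal/mol. For the third, going from B3LYP-D3(BJ)/def2-SVP to ωB97X-D/def2-TZVP//B3LYP-D3(BJ)/def2-SVP, in electronic energy in the gas phase, lowers the barrier, counted from the reactant at its lowest located minimum, by 2.8 kcal/mol.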